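`F/[CH:7]=[CH:2]/[CH:1]=[CH2:3].CN(C)C(=O)C[CH:5]=[O:9]`

The ring in which the bonds change has six atoms, C7, C2, C1, C3, O9 and C5, and they belong to the reaction `F/[CH:7]=[CH:2]/[CH:1]=[CH2:3].CN(C)C(=O)C[CH:5]=[O:9]>>CN(C)C(=O)C[C@H:5]1[C@H:7](F)[CH:2]=[CH:1][CH2:3][O:9]1`. As drawn, from left to right, this step is a hetero-Diels-Alder reaction of a diene with a heterodienophile. The fluorine stands on C7, the diene end that meets the aldehyde carbon C5, and the dimethylamide group reaches C5 through one methylene. Reading the drawing, C7-C5 forms as a new bond and C3-O9 closes the ring. C2-C1 rises to a double bond. C7-C2 drops to a single bond, as do C1-C3 and C5-O9. The transition state on this path is exo.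

How high does this saddle point stand? One saddle point carries several barriers, each correct for its own definition. Which kind of energy is quoted, and from which zero is it counted?

For a common reference, here the level is ωB97M-V/def2-TZVP//B3LYP-D3(BJ)/def2-SVP in the gas phase, energies are told in electronic energy and a barrier is measured from the separated molecules, save where something else is named. The calculation assigns the saddle point a barrier that comes to 27.7 kcal/mol above the separated molecules, in electronic energy at ωB97M-V/def2-TZVP//B3LYP-D3(BJ)/def2-SVP in the gas phase. Which way does each further term move this number? With zero-point energy the saddle point carries a barrier that comes to 29.7 kcal/mol above the separated molecules, in electronic energy with zero-point energy at ωB97M-V/def2-TZVP//B3LYP-D3(BJ)/def2-SVP in the gas phase. Enthalpy shows a barrier that comes to 28.7 kcal/mol above the separated molecules, in enthalpy at ωB97M-V/def2-TZVP//B3LYP-D3(BJ)/def2-SVP in the gas phase. The free energy, with its modes taken as harmonic, presents a barrier that comes to 42.9 kcal/mol above the separated molecules, in free energy (harmonic, 1 atm) at ωB97M-V/def2-TZVP//B3LYP-D3(BJ)/def2-SVP in the gas phase. Treating the low modes after Grimme brings a barrier that comes to 43.7 kcal/mol above the separated molecules, in free energy (low modes after Grimme, 1 atm) at ωB97M-V/def2-TZVP//B3LYP-D3(BJ)/def2-SVP in the gas phase.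

The standard state of a free energy for dissolved molecules is the reference concentration at which each species is taken to stand. What happens when the reference changes from a pressure to a concentration? With that standard state, the harmonic treatment carries a barrier that comes to 41.0 kcal/mol above the separated molecules, in free energy (harmonic, 1 M) at ωB97M-V/def2-TZVP//B3LYP-D3(BJ)/def2-SVP in the gas phase. The treatment of low modes under it carries a barrier that comes to 41.8 kcal/mol above the separated molecules, in free energy (low modes after Grimme, 1 M) at ωB97M-V/def2-TZVP//B3LYP-D3(BJ)/def2-SVP in the gas phase.

From where is the barrier counted? Everything so far starts at the separated molecules. The two partners also form a complex, the minimum at the reactant end of the path, and that complex is a zero of its own. From that complex the calculation finds a barrier that comes to 29.7 kcal/mol above the complex of the two partners, in electronic energy at ωB97M-V/def2-TZVP//B3LYP-D3(BJ)/def2-SVP in the gas phase. In free energy the saddle point shows a barrier that comes to 33.3 kcal/mol above the complex of the two partners, in free energy (low modes after Grimme, 1 atm) at ωB97M-V/def2-TZVP//B3LYP-D3(BJ)/def2-SVP in the gas phase. The harmonic treatment shows a barrier that comes to 34.5 kcal/mol above the complex of the two partners, in free energy (harmonic, 1 atm) at ωB97M-V/def2-TZVP//B3LYP-D3(BJ)/def2-SVP in the gas phase.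

How far apart do the two zeros lie? Counted from the complex of the two partners the barrier in electronic energy at B3LYP-D3(BJ)/def2-SVP in the gas phase is 3.3 kcal/mol higher than counted from the separated molecules. One caution: in a basis of this size each partner borrows the other's basis functions once the two are close, which lowers the complex and the transition state by a few kcal/mol against the separated molecules (basis-set superposition).

Where does the step lead? The step has a reaction energy that comes to -23.9 kcal/mol between the minima at the two ends of the path, in electronic energy at B3LYP-D3(BJ)/def2-SVP in the gas phase. The step shows a reaction energy that comes to -26.8 kcal/mol between the minima at the two ends of the path, in electronic energy at ωB97M-V/def2-TZVP//B3LYP-D3(BJ)/def2-SVP in the gas phase.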